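In `C[Si](C)(C)O[CH2:8]/[CH:3]=[CH:7]\[CH:5]=[CH2:1]>>C[Si](C)(C)O/[CH:8]=[CH:3]/[CH:7]=[CH:5]\[CH3:1]`, H8-C1 forms and H8-C8 breaks. As drawn, from left to right, this step is a [1,5]-sigmatropic hydrogen shift.

What do you have on the left? A silyl ether: a trimethylsilyl group on oxygen, and that oxygen on C8. C8 is a methylene carbon, so it bears the oxygen, C3, H8 and one further hydrogen. From C8 the chain runs through C3, C7 and C5 to C1, five carbons in all, and the molecule has no ring. Where are the double bonds? They lie between C3 and C7 and between C5 and C1, so the reactant is a conjugated diene with the silyl ether carbon on one end. C1 is the methylene end of that diene, with two hydrogens and C5 as its neighbours. Across the double bond between C3 and C7, C8 and C5 stand cis as drawn.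

Which atom gives up the hydrogen, and which takes it? C8 gives up H8, and C1 takes it. The trimethylsilyl group and its oxygen stay on C8, so reactant and product are isomers. And the carbon chain? All four of its carbon-carbon bonds stay in place, and each one changes its order. C3-C7 drops to a single bond. C5-C1 drops to a single bond. C8-C3 rises to a double bond. C7-C5 rises to a double bond.

What is new in the product? C1 now carries three hydrogens, a methyl end. C8 now carries the oxygen, one hydrogen and a double bond to C3, which makes the product a silyl enol ether. Across that new double bond, the oxygen and C7 stand trans as drawn; across the new double bond between C7 and C5, C3 and C1 stand cis.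

Gas phase, electronic energies, barriers from the reactant at its lowest located minimum; the geometries come from B3LYP-D3(BJ)/def2-SVP. At M06-2X/def2-TZVP this step's barrier is 32.8 kcal/mol, at ωB97M-V/def2-TZVP 33.1 kcal/mol: a move by +0.3 kcal/mol. The class's own record, 502 steps computed alike: a median move of +0.2 kcal/mol, eight of ten from -0.4 kcal/mol to +1.0 kcal/mol: this step lies inside that span. Between M06-2X/def2-TZVP and ωB97M-V/def2-TZVP the class's median move is small, +0.2 kcal/mol: on a next step of this class computed alike it is the allowance that counts: 0.8 kcal/mol around the barrier at M06-2X/def2-TZVP with the median added, as in eight of ten or more of these steps. For this step the sum is 33.0 kcal/mol and the barrier at ωB97M-V/def2-TZVP 33.1 kcal/mol: 0.1 kcal/mol apart, within the allowance.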